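In `Cl[C:6]#[N+:1][N-:7]c1ccccc1.CO[CH:5]=[CH2:2]>>CO[C@H:5]1[C:6](Cl)=[N:1][N:7](c2ccccc2)[CH2:2]1`, the bonds to be made are C6-C5 and N7-C2, and no bond is drawn as broken outright. Alongside them, C6-N1 drops to a double bond and C5-C2 drops to a single bond.

As drawn, from left to right, this step is a 1,3-dipolar cycloaddition of a nitrile imine to an alkene.

What does the first partner bring to the reacting atoms? In `Cl[C:6]#[N+:1][N-:7]c1ccccc1` the reacting chain runs from C6 through N1 to N7. C6 carries a chlorine atom and no hydrogen. N1 carries no group at all: its only neighbours are C6 and N7. N7 carries a phenyl group. As drawn, N1 bears a formal positive charge and N7 a formal negative charge.

What does the second partner bring? In `[CH2:2]=[CH:5]OC` the double bond joins C5 and C2. C5 carries a methoxy group, attached through its oxygen, and one hydrogen. C2 is a methylene end and carries two hydrogens.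

Which end meets which? The labels settle this. C6 joins C5, so the carbon with the chlorine atom becomes bonded to the carbon with the methoxy group. N7 joins C2, so the nitrogen with the phenyl group becomes bonded to the methylene carbon. The chlorine atom and the methoxy group therefore end up on neighbouring atoms of the new ring.

What does the product look like as drawn? A ring of five atoms closes, and going round it one meets C5, C6, N1, N7 and C2. The one double bond of this ring lies between C6 and N1. N1-N7 is drawn as a single bond on both sides of the arrow. The formal charges of the first partner are gone, and the product is drawn as a neutral molecule.

Where do the groups stand in that ring? The chlorine atom stays on C6 and the phenyl group stays on N7. N1 still carries no group. C2 is a ring methylene between N7 and C5. C5 now has four different neighbours, namely the oxygen of the methoxy group, a hydrogen, C6 and C2, and it is drawn as a stereocentre with one defined configuration.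

At B3LYP-D3(BJ)/def2-SVP in the gas phase: electronic energies, counted from the complex of the two partners; a bond's progress is the share made of its change in Wiberg bond order between the path's two ends. 8.5 kcal/mol is the barrier, -58.9 kcal/mol the reaction energy. The saddle point has C6-C5 at 2.33 Å (bond order 0.23) and N7-C2 at 2.44 Å (bond order 0.20). There the two forming bonds have come 22% of their way on the mean; in its class, 273 steps computed alike, the median is 23% and eight of ten lie between 19% and 26%: this step lies inside that span. Up to a reaction energy of -56.0 kcal/mol, their median, these steps make up the more downhill half, with saddle points at a median of 22%; the other half at 25%: in this class the bonds have come less far at the saddle points of the more downhill steps; this step is of the more downhill half. Three classes computed alike, in the order of their median reaction energies, each with that median and with the median of how far the bonds have come at its saddle points: this step's own class, 273 steps: -56.0 kcal/mol, 23%; 2,117 steps of the kind a Claisen-type [3,3]-sigmatropic rearrangement of an allyl vinyl or allyl aryl ether, sulfide or amine: -16.3 kcal/mol, 44%; 49 steps of the kind a loss of carbon monoxide from a pyrrole-2,3-dione to an imidoylketene: +39.7 kcal/mol, 75%. At the more reliable ωB97M-V/def2-TZVP the median reaction energy for the loss of carbon monoxide from a pyrrole-2,3-dione to an imidoylketene would be about +31 kcal/mol in place of +39.7 kcal/mol.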